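The groups that sit on and next to the reacting atoms can be read from the reaction as drawn: `[CH3:7][OH:9].CC(C)[CH:2]=[O:5]>>[CH2:7]=[O:9].CC(C)[CH2:2][OH:5]`. As drawn, from left to right, this step is an uncatalysed transfer of two hydrogens from an alcohol to a carbonyl group.

The alcohol is methanol, `[CH3:7][OH:9]`. Its carbon, C7, carries three hydrogens, one of them named H7, and its oxygen, O9, carries H9. The only heavy atoms in this molecule are C7 and O9, and no carbon group stands on either of them. The carbonyl partner is an aldehyde, `CC(C)[CH:2]=[O:5]`. Its carbonyl carbon, C2, bears one hydrogen and an isopropyl group and is double-bonded to O5, which has no other substituent. The carbon next to C2 carries two methyl groups and one hydrogen. That carbon has no label, and none of its bonds changes in this step. Neither molecule contains a ring, and neither carries a formal charge.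

The reacting atoms are therefore four heavy atoms, C2, O5, C7 and O9, and two hydrogens, H7 and H9. The H7-C7 bond breaks and the H7-C2 bond forms. The O9-H9 bond breaks and the H9-O5 bond forms. Two further bonds change their order: C7-O9 rises to a double bond and C2-O5 drops to a single bond. The two unnamed hydrogens on C7 and the hydrogen drawn on C2 take part in none of these changes.

The products are formaldehyde, `[CH2:7]=[O:9]`, in which C7 now bears two hydrogens and a double bond to O9, and a primary alcohol, `CC(C)[CH2:2][OH:5]`, in which C2 now bears the former H7 and O5 now bears the former H9.

Geometries from B3LYP-D3(BJ)/def2-SVP; on them electronic energies in the gas phase, barriers from the separated molecules. The barrier of this step: 26.1 kcal/mol at B3LYP/def2-SVP; 22.3 kcal/mol at B3LYP-D3(BJ)/def2-SVP; the move, -3.8 kcal/mol. That move has a median of -4.9 kcal/mol in its class (38 steps computed alike) and runs from -7.0 kcal/mol to -4.0 kcal/mol in eight of ten: this step lies over the upper end of that span. The barrier at B3LYP/def2-SVP with the class's median added came within 2.1 kcal/mol of the barrier at B3LYP-D3(BJ)/def2-SVP in eight of ten or more of these steps: allow for as much on a next step of the class. Tried on this step: 21.2 kcal/mol expected, 22.3 kcal/mol found at B3LYP-D3(BJ)/def2-SVP: off by 1.1 kcal/mol, inside the allowance. With the geometries unchanged, a better level, ωB97M-V/def2-TZVP, gives this step a barrier of 30.5 kcal/mol.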